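Look at the two molecules as drawn, `N#C[C:1]#[N+:8][O-:7]` and `N#C/[CH:5]=[CH:4]/Cl`. In the first, C1 carries a cyano group and is joined to N8, which bears a formal positive charge, and N8 is joined to O7, which bears the negative one. In the second, C5 carries a cyano group and C4 a chlorine atom. What must happen to reach `N#C[C:1]1=[N:8][O:7][C@@H:5](C#N)[C@@H:4]1Cl`? C1-C4 forms and O7-C5 forms, so a ring closes, and the drawn structures show no bond that breaks.

The forecaster reasoned that two pi bonds would be traded for two sigma bonds, so that the step should release a great deal of energy. The forecaster thought both partners short of electrons, so that their orbitals should pair up imperfectly and the climb should exceed that with an alkene richer in electrons. It reasoned too that the dipole should be reactive and compact, which should keep the climb in check.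

Now you need an energy, and with it a convention: the level is ωB97M-V/def2-TZVP//B3LYP-D3(BJ)/def2-SVP in the gas phase and the energies are given in electronic energy, unless something else is named; a barrier is counted from the separated molecules. For the saddle point, where the reacting atoms form a ring of five, the calculation gives a 17.3 kcal/mol barrier in electronic energy above the separated molecules at ωB97M-V/def2-TZVP//B3LYP-D3(BJ)/def2-SVP in the gas phase. The blind forecast of 14.0 kcal/mol for the barrier in electronic energy above the separated molecules at ωB97M-V/def2-TZVP//B3LYP-D3(BJ)/def2-SVP in the gas phase was 3.3 kcal/mol too low. On the other side of the hill, the blind forecast of -42.0 kcal/mol for the reaction energy in electronic energy between the separate, relaxed molecules of the two sides at ωB97M-V/def2-TZVP//B3LYP-D3(BJ)/def2-SVP in the gas phase was exactly right, which counts as a hit.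

Is that the only number you can call the barrier? Take the kinds of energy in turn. With the vibrations at rest counted in, you get a 17.4 kcal/mol barrier in electronic energy with zero-point energy above the separated molecules at ωB97M-V/def2-TZVP//B3LYP-D3(BJ)/def2-SVP in the gas phase. The enthalpy of activation is the enthalpy of the saddle point minus the enthalpy of the starting molecules. Here it comes out as a 16.8 kcal/mol barrier in enthalpy above the separated molecules at ωB97M-V/def2-TZVP//B3LYP-D3(BJ)/def2-SVP in the gas phase. Next stands a 28.3 kcal/mol barrier in free energy (harmonic, 1 atm) above the separated molecules at ωB97M-V/def2-TZVP//B3LYP-D3(BJ)/def2-SVP in the gas phase. Treat the soft vibrations differently and you have a 28.8 kcal/mol barrier in free energy (low modes after Grimme, 1 atm) above the separated molecules at ωB97M-V/def2-TZVP//B3LYP-D3(BJ)/def2-SVP in the gas phase. Change the standard state as well and you have a 26.9 kcal/mol barrier in free energy (low modes after Grimme, 1 M) above the separated molecules at ωB97M-V/def2-TZVP//B3LYP-D3(BJ)/def2-SVP in the gas phase.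

What do other levels say about the same geometries? Side by side, on the geometries optimised at B3LYP-D3(BJ)/def2-SVP, the saddle point's and those of the minima on both sides, the barrier in electronic energy above the separated molecules in the gas phase comes to 13.6 kcal/mol at B3LYP-D3(BJ)/def2-SVP, 11.8 kcal/mol at B3LYP-D3(BJ)/6-31G(d), 18.4 kcal/mol at M06-2X/6-311+G(d,p), 13.8 kcal/mol at PBE0-D3(BJ)/def2-SVP and 17.3 kcal/mol at ωB97M-V/def2-TZVP. Last, the surroundings: going from the gas phase to the SMD (solvation model based on density) continuum model of acetonitrile at B3LYP-D3(BJ)/def2-SVP, in electronic energy, moves the barrier, counted from the separated molecules, by 0.5 kcal/mol, which counts as about the same. For the other solvent, going from the gas phase to the SMD (solvation model based on density) continuum model of toluene at B3LYP-D3(BJ)/def2-SVP, in electronic energy, raises the barrier, counted from the separated molecules, by 1.3 kcal/mol.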